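Start with the 3-furyl member as drawn: `CC(=O)/[CH:1]=[N+:3](/C)[O-:4].C[C:6]#[C:7]c1ccoc1>>CC(=O)[C@H:1]1[N:3](C)[O:4][C:6](C)=[C:7]1c1ccoc1`. The nitrone `CC(=O)/[CH:1]=[N+:3](/C)[O-:4]` has an acetyl group on C1, a methyl group on N3 and its oxygen O4. The alkyne `C[C:6]#[C:7]c1ccoc1` has a methyl group on C6 and a 3-furyl ring on C7. C1-C7 forms and O4-C6 forms, so a ring of five atoms closes through C1, N3, O4, C6 and C7.

The second member changes one group: its alkyne is `C[C:6]#[C:7]c1ncco1`, with an oxazol-2-yl ring in place of the 3-furyl ring. The varied ring sits directly on C7, an atom that gains a bond.

What should this change do? The forecaster reasoned that the acetyl group leaves the dipole poor in electrons. It argued that O4 would act as the nucleophile toward C6. The forecaster judged the 3-furyl ring a donor and the oxazol-2-yl ring an acceptor. It reasoned that an acceptor on C7 should lower the empty orbital of the alkyne and should stabilise negative character on C7. The forecaster expected the oxazol-2-yl member to have the lower barrier, and it guessed the size of the gap.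

The level is ωB97M-V/def2-TZVP//B3LYP-D3(BJ)/def2-SVP in the gas phase, the energies are given in electronic energy and a barrier is counted from the complex of the two partners, unless something else is named. The blind forecast that the oxazol-2-yl member would have the lower barrier holds: the barrier in electronic energy above the complex of the two partners at ωB97M-V/def2-TZVP//B3LYP-D3(BJ)/def2-SVP in the gas phase for the oxazol-2-yl member, 18.2 kcal/mol, is lower than that for the 3-furyl member, 20.3 kcal/mol. As to the size of the gap, the blind forecast of 1.5 kcal/mol for the gap by which the oxazol-2-yl member would lie below the other, both barriers taken in electronic energy above the complex of the two partners at ωB97M-V/def2-TZVP//B3LYP-D3(BJ)/def2-SVP in the gas phase, came out 0.6 kcal/mol too small, which counts as a hit.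

For the one change on C7, the calculation has it that the barrier in electronic energy above the complex of the two partners at ωB97M-V/def2-TZVP//B3LYP-D3(BJ)/def2-SVP in the gas phase of the oxazol-2-yl member lies 2.1 kcal/mol below that of the 3-furyl member.

What does each transition state look like? By bond order is meant the Wiberg bond order in the IAO basis, by charge the IAO charge, at B3LYP-D3(BJ)/def2-SVP. Each has the reacting atoms in a ring of five atoms, s-trans at the carbonyl group on C1. The transition state is early in both members. The two members are about the same in the mean share of their change in bond order that the two forming bonds have made, the charge on C1, the charge on O4 and the synchronicity, all at the transition state.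

How do the two new bonds stand to each other in the 3-furyl member? At the transition state of the 3-furyl member, C1-C7 and O4-C6 are about equally far along.

The varied ring sits on C7, and the charge on that atom is the next thing to look at. The charge on C7 at the transition state of the oxazol-2-yl member, -0.14 e, is more negative than that at the transition state of the 3-furyl member, -0.11 e. C6 is the other alkyne carbon, the one carrying the methyl group, and O4 closes onto it. The charge on C6 at the transition state of the 3-furyl member, 0.03 e, is more negative than that at the transition state of the oxazol-2-yl member, 0.06 e.

Where does the step end? Both products carry the new ring with a double bond between C6 and C7, as in `CC(=O)[C@H]1C(c2ncco2)=C(C)ON1C`. The reaction energy in electronic energy between the minima at the two ends of the path at ωB97M-V/def2-TZVP//B3LYP-D3(BJ)/def2-SVP in the gas phase for the oxazol-2-yl member, -46.3 kcal/mol, is lower than that for the 3-furyl member, -43.2 kcal/mol.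

Last comes the same pair of barriers with the energies taken from the method of the geometries. The 3-furyl member has a barrier for the 3-furyl member of 18.8 kcal/mol in electronic energy above the complex of the two partners at B3LYP-D3(BJ)/def2-SVP in the gas phase. The oxazol-2-yl member has a barrier for the oxazol-2-yl member of 17.9 kcal/mol in electronic energy above the complex of the two partners at B3LYP-D3(BJ)/def2-SVP in the gas phase.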